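This case opens with the frontier orbitals of two molecules, where partner A is `[CH2:5]=[N+:2]1CCC(=O)[N-:6]1`, which bears N2, C5 and N6, and partner B is `[CH2:1]=[C:3](C)OCC`, which bears C1 and C3. Partner A has the HOMO of partner A at -6.2 eV at B3LYP-D3(BJ)/def2-SVP and the LUMO of partner A at -1.7 eV at B3LYP-D3(BJ)/def2-SVP. Partner B has the HOMO of partner B at -6.1 eV at B3LYP-D3(BJ)/def2-SVP and the LUMO of partner B at 0.9 eV at B3LYP-D3(BJ)/def2-SVP.

The step under discussion is drawn as `O=C1CC[N+:2](=[CH2:5])[N-:6]1.CCO[C:3](C)=[CH2:1]>>CCO[C@@:3]1(C)[CH2:5][N:2]2CCC(=O)[N:6]2[CH2:1]1`. The step drawn here, read from left to right, is a 1,3-dipolar cycloaddition of an azomethine imine to an alkene. Reading the drawing atom by atom, two bonds form: C5-C3 and N6-C1. C5-N2 drops to a single bond, and C3-C1 drops to a single bond. In partner A, C5 is a methylene end on the ring nitrogen N2, and N6, the neighbour of N2, is joined to the ring carbonyl carbon. In partner B, C1 is a methylene end, whereas C3 bears a methyl group and an ethoxy group. The product has two five-membered rings that share the nitrogen-nitrogen bond.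

Three questions are open. Which partner gives electrons to the other? How far have the new bonds come at the transition state? What does the step cost, and where does it end?

On the orbital side of the opening question, the gap from the HOMO of partner B to the LUMO of partner A at B3LYP-D3(BJ)/def2-SVP, 4.4 eV, is smaller than the gap from the HOMO of partner A to the LUMO of partner B at B3LYP-D3(BJ)/def2-SVP, 7.1 eV. For what comes next, the charges are IAO charges and the bond orders are of Wiberg's kind, in the IAO basis, at B3LYP-D3(BJ)/def2-SVP. The charges on the two partners come out as a net charge of -0.01 e on partner A at the transition state and a net charge of 0.01 e on partner B at the transition state.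

The path treated here runs through the exo transition state. Endo and exo go by the alkene's methyl group here, and not by its ether group. A single imaginary frequency of 423i cm-1 marks this saddle point, whose geometry has C5-C3 at 2.10 Å and N6-C1 at 2.22 Å at the transition state. For comparison, the path closes with C5-C3 measuring 1.54 Å at the product end of the path and N6-C1 measuring 1.44 Å. How far do the bond orders go at the saddle point? The bond order of N6-C1 at the transition state, 0.33, is smaller than that of C5-C3, 0.42. The two double bonds of the reacting atoms show a bond order of 1.34 for C5-N2 at the transition state and a bond order of 1.45 for C3-C1. As a measure of progress, the two forming bonds have made 38% of their change in bond order on average. This is an early transition state. Along the whole route, the path has a single stage.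

Energies enter at this point, and what follows is electronic energy at ωB97M-V/def2-TZVP on geometries from B3LYP-D3(BJ)/def2-SVP in the gas phase, with each barrier counted from the separated molecules, wherever nothing else is named. What does it cost to bend each partner into its shape at the saddle point? The electronic distortion energy of partner A at B3LYP-D3(BJ)/def2-SVP in the gas phase, 16.0 kcal/mol, is smaller than that of partner B, 17.8 kcal/mol. Against that cost stands the attraction between the bent partners, and the 16.0 kcal/mol of electronic energy to distort partner A, the 17.8 kcal/mol of electronic energy to distort partner B and the electronic interaction energy of -19.6 kcal/mol between them add up to the barrier of 14.2 kcal/mol in electronic energy above the separated molecules at B3LYP-D3(BJ)/def2-SVP in the gas phase.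

How high is the barrier for the step as a whole? The calculation finds a barrier of 19.2 kcal/mol at ωB97M-V/def2-TZVP//B3LYP-D3(BJ)/def2-SVP in the gas phase, in electronic energy, above the separated molecules. Where does the step end? The two sides of the drawn reaction are separated by a reaction energy of -38.7 kcal/mol at ωB97M-V/def2-TZVP//B3LYP-D3(BJ)/def2-SVP in the gas phase, in electronic energy, between the separate, relaxed molecules of the two sides.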